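`Cl[C:8]#[N+:1][O-:7].[CH2:3]=[S:5]>>Cl[C:8]1=[N:1][O:7][CH2:3][S:5]1`

`Cl[C:8]#[N+:1][O-:7].c1coc([CH:3]=[S:5])n1>>Cl[C:8]1=[N:1][O:7][C@@H:3](c2ncco2)[S:5]1`

The two reactions shown share their class: either one, taken from left to right as drawn, is a 1,3-dipolar cycloaddition of a nitrile oxide to a thiocarbonyl group.

Both reactions use the same nitrile oxide on the left-hand side: chlorine on C8, C8 triple-bonded to N1, and N1 bonded to O7, with a formal plus charge on N1 and a formal minus charge on O7. Its partner in each case is a thiocarbonyl compound, with C3 double-bonded to S5. In the hydrogen member C3 carries two hydrogens. In the oxazol-2-yl member C3 carries one hydrogen and the oxazol-2-yl group, a five-membered ring attached through its carbon between oxygen and nitrogen. On the right-hand side of each reaction stands one molecule, built on a five-membered ring that runs C8, N1, O7, C3, S5. Two bonds are new: C8-S5 and O7-C3. No link between two atoms is gone outright, but C8-N1, triple on the left, is a double bond on the right, and S5-C3, double on the left, is a single bond on the right. The formal charges are gone. The one group that changes is on C3: a hydrogen in one member, oxazol-2-yl in the other. On both sides it sits directly on C3, an atom whose bonds change, and in the product C3 is the ring carbon between O7 and S5.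

The structures of reactants and products were optimised once, at B3LYP-D3(BJ)/def2-SVP, and both levels use them; a reaction energy is, for both members, the difference between the separate, relaxed molecules of the two sides, left-hand side subtracted from right-hand side; neither the kind of energy nor the medium changes: each number is an electronic reaction energy in the gas phase; a difference of 1.0 kcal/mol or less is too close to call; above that, the lower reaction energy is the more negative or less positive one.

At B3LYP-D3(BJ)/def2-SVP the reaction energy of the hydrogen member is -50.8 kcal/mol and that of the oxazol-2-yl member -43.1 kcal/mol: a difference of 7.7 kcal/mol, and the hydrogen member lies lower.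

At ωB97M-V/def2-TZVP, -59.0 kcal/mol is computed as the reaction energy of the hydrogen member, -53.3 kcal/mol as that of the oxazol-2-yl member, so that the hydrogen member lies 5.7 kcal/mol lower.

The difference, the oxazol-2-yl member's reaction energy less the hydrogen member's, is what a formal exchange would cost or give: the oxazol-2-yl member's reaction forwards together with the hydrogen member's backwards.

The hydrogen member's reaction energy shifts by -8.2 kcal/mol between B3LYP-D3(BJ)/def2-SVP and ωB97M-V/def2-TZVP; the oxazol-2-yl member's shifts by -10.2 kcal/mol: the difference goes from +7.7 kcal/mol to +5.7 kcal/mol, a change of 2.0 kcal/mol.

For this class the count runs over 83 pairs, which draw on 59 reactions: the median shift of a reaction energy is 7.5 kcal/mol in size, the median change of a difference 0.8 kcal/mol; eight in ten differences change by 1.4 kcal/mol or less; for the 55 pairs that can be ranked at B3LYP-D3(BJ)/def2-SVP, the ranking at ωB97M-V/def2-TZVP is the same in 50, reversed in none and too close to call in 5; the pairs counted for the class include this pair.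

For a pair of the class that was not counted, take the difference at ωB97M-V/def2-TZVP to be its value at B3LYP-D3(BJ)/def2-SVP: within 1.4 kcal/mol of that value eight times out of ten; the ranking is kept in 50 of 55 ranked pairs; for a single reaction energy the median shift is 7.5 kcal/mol: at least twice a difference's 0.8 kcal/mol; whether either level is right in itself, these counts do not say.

The rule, applied to this pair, misses by 2.0 kcal/mol, outside the 1.4 kcal/mol allowed; and the hydrogen member keeps the lower reaction energy from B3LYP-D3(BJ)/def2-SVP to ωB97M-V/def2-TZVP.

How often such an estimate holds was counted on some computed cases of the class; for further cases it may hold less often.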